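Student: Which atoms react in this step, what is attached to them, and which bonds are new on the product side?

Tutor: Start with the groups on the reacting atoms in the reaction as drawn, `C/[N+:7]([CH2-:1])=[CH:3]\C#N.CN(C)C(=O)[CH:8]=[CH2:4]>>CN(C)C(=O)[C@H:8]1[CH2:1][N:7](C)[C@@H:3](C#N)[CH2:4]1`. The step drawn here, read from left to right, is a 1,3-dipolar cycloaddition of an azomethine ylide to an alkene. The ylide is a chain of three atoms: C1, N7 and C3. C1 is a methylene end with the formal negative charge. N7, in the middle, has the formal positive charge and a methyl group. C3 has one hydrogen and the cyano group, and a double bond joins it to N7. The second molecule is an alkene. C4 is its methylene end, and C8 has one hydrogen and the dimethylamide group, attached through the carbonyl carbon. The product is one neutral molecule with a saturated ring of five atoms, four carbons and one nitrogen. Two bonds form: C3-C4 joins the carbon with the cyano group to the methylene end of the alkene, and C1-C8 joins the methylene end of the ylide to the carbon with the dimethylamide group. No bond breaks as drawn. C4-C8 drops to a single bond. The carbon-nitrogen double bond of the ylide is drawn single in the product, and the formal charges are gone. C3 and C8 are stereocentres in the product, each drawn with a set configuration.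

Electronic energies in the gas phase are used throughout; reaction energies are differences between the separate, relaxed molecules of the two sides; the geometries come from B3LYP-D3(BJ)/def2-SVP and stay the same at both levels. At B3LYP/def2-SVP this step's reaction energy is -49.1 kcal/mol; at B3LYP-D3(BJ)/def2-SVP it is -57.1 kcal/mol: the reaction energy shifts by -8.0 kcal/mol. For this class (449 counted steps), the same change of level shifts the reaction energy by -8.0 kcal/mol in the median, by -9.3 kcal/mol to -6.5 kcal/mol in eight of ten; this step is among those counted and lies inside that span. As to a further step of the class, the estimate of the reaction energy at B3LYP-D3(BJ)/def2-SVP is the value at B3LYP/def2-SVP less 8.0 kcal/mol, with a margin of 1.5 kcal/mol, as far as that span reaches from the median; it is the shift's spread that the margin measures: how near either level comes to the true value is another matter. Worked on this step, -49.1 kcal/mol less 8.0 kcal/mol makes -57.1 kcal/mol: the value at B3LYP-D3(BJ)/def2-SVP, to the tenth. B3LYP-D3(BJ)/def2-SVP puts this step's reaction energy too high: on the same geometries ωB97M-V/def2-TZVP gives -65.0 kcal/mol.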